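What could the forecaster see? The drawn structures, the bonds that change, the method and the medium. What not? Any number from the calculation. I want to go through the same ground myself.

I read the reaction as drawn: `C[CH:6](C)[C:1](N)=[C:9](N)[NH2:5]>>[H]/[N:5]=[C:9](\N)[C:1](N)=[C:6](C)C.[H][H]`. The reactant is `C[CH:6](C)[C:1](N)=[C:9](N)[NH2:5]`. C6 carries two methyl groups and H6. C6 is bonded to C1, C1 is doubly bonded to C9, and C9 bears N5, which holds H5. On the product side I find `[H]/[N:5]=[C:9](\N)[C:1](N)=[C:6](C)C` and `[H][H]`. I list the changes. C6-H6 breaks. N5-H5 breaks. H6-H5 forms. C6-C1 rises to a double bond. C1-C9 drops to a single bond. C9-N5 rises to a double bond. The reacting atoms C6, C1, C9, N5, H5 and H6 make a ring of six atoms at the transition state.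

Now the forecast. The forecaster pictured six electrons moving in a closed loop, and it thought of the ring as electronically allowed. It reasoned that two strong bonds to hydrogen would have to give while the new bond between the hydrogens was only partly made. It reasoned that the reactant had nothing stored up to release, so the barrier should be high. The forecaster thought that the methyl groups and the amino groups would stabilise the product and would take something off the barrier. The forecaster judged the loss of hydrogen to be endothermic, so the transition state should resemble the product and should be late. From that lateness it expected a strongly stretched bond from C6 to its hydrogen. It also expected a distance between the two hydrogens that would be short already.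

I turn to the saddle point itself. I begin with distances. The calculation gives H6-H5 at 0.97 Å and C6-H6 at 1.72 Å and N5-H5 at 1.37 Å at the transition state.

Distances alone do not tell me how far each bond has changed. For that I need a convention: charges are IAO charges and bond orders are Wiberg bond orders in the IAO basis, at B3LYP-D3(BJ)/def2-SVP on the data set's geometries. On the hydrogen leaving carbon: C6-H6 has made 68% of its change in bond order at the transition state. On the hydrogen leaving nitrogen: N5-H5 has made 54% of its change in bond order. On the new bond: H6-H5 has made 48% of its change in bond order. On the pair that shares H6: at the transition state, H6-H5 is less advanced than C6-H6. As a mean over the three: the three forming and breaking bonds have made 57% of their change in bond order on average at the transition state. The calculation also gives a synchronicity of 0.90 at the transition state.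

What of the skeleton? The calculation gives a C6-C1 bond order of 1.40 at the transition state, a C1-C9 bond order of 1.25 and a C9-N5 bond order of 1.43.

What do the two hydrogens carry? The calculation gives H6 with a charge of -0.13 e and H5 with a charge of 0.13 e.

Now I need energies, and a convention comes with them: energies are given in electronic energy at B3LYP-D3/TZVP in the gas phase, unless something else is named, and a barrier is counted from the reactant as the data set optimised it on its own. The RGD1 data set gives the energies, at B3LYP-D3/TZVP; ours, on the set's geometries, are the bond orders and charges, at B3LYP-D3(BJ)/def2-SVP; the set assigned the saddle point to this reaction with a trained classifier, and it reports no path followed from it at a DFT level. For the climb the calculation gives a barrier of 55.8 kcal/mol in electronic energy at B3LYP-D3/TZVP in the gas phase (above the reactant as the data set optimised it on its own). Between the two sides it gives a reaction energy in electronic energy at B3LYP-D3/TZVP in the gas phase (between the molecules of the two sides, each as the data set optimised it on its own) that comes to 20.3 kcal/mol. For the way back it gives a reverse barrier in electronic energy at B3LYP-D3/TZVP in the gas phase (above the separate products, each as the data set optimised it on its own) that comes to 35.5 kcal/mol.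

I take the verdicts item by item. On the barrier: the blind forecast of 55.0 kcal/mol for the barrier in electronic energy at B3LYP-D3/TZVP in the gas phase (above the reactant as the data set optimised it on its own) came out 0.8 kcal/mol too low, which counts as a hit. On the place of the saddle point: the blind forecast that the transition state would be late does not hold: the saddle point is central. On the new bond between the hydrogens: the blind forecast of 0.98 Å for H6-H5 at the transition state came out 0.01 Å too long, which counts as a hit. On the bond from C6 to H6: the forecast of 1.48 Å for C6-H6 came out 0.24 Å too short.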